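`c1ccc(O[C:9]([CH:2]=[C:6]=[O:3])=[O:10])cc1.COC[CH:5]=[O:1]>>COC[C@@H:5]1[O:10][C:9](Oc2ccccc2)=[CH:2][C:6](=[O:3])[O:1]1`

`FC(F)(F)[C:9]([CH:2]=[C:6]=[O:3])=[O:10].COC[CH:5]=[O:1]>>COC[C@@H:5]1[O:10][C:9](C(F)(F)F)=[CH:2][C:6](=[O:3])[O:1]1`

Taken from left to right as drawn, the one reaction is a [4+2] cycloaddition of an alpha-oxoketene with a carbonyl compound to a 1,3-dioxin-4-one and so is the other.

The single change between the two structures is the group on C9: the phenoxy member has a phenoxy group there, bonded through its oxygen, and the trifluoromethyl member has a trifluoromethyl group, bonded through its carbon. One account does for the pair.

Left-hand side, two molecules. One is the ketene chain: C9 carries the group and a double bond to O10 and is joined to C2; C2 has a double bond to C6, and C6 a double bond to O3. The other is the aldehyde, whose C5 has a double bond to O1 and a methoxymethyl arm. Right-hand side, one molecule: a six-membered ring running C5, O10, C9, C2, C6, O1 and back to C5.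

New on the right are two bonds, O10-C5 and C6-O1. No connection between two atoms is gone; what is gone is three double bonds. O10-C9 drops to a single bond, C2-C6 drops to a single bond, and C5-O1 drops to a single bond, while C9-C2 rises to a double bond.

The changed group sits on C9 on both sides, directly on an atom whose bonds change. On the right, C9 is a ring atom between O10 and C2. O10-C5 starts from the atom next to C9, and C6-O1 starts from C6, across C2 from C9.

The level B3LYP-D3(BJ)/def2-SVP and electronic energy are common to the four reaction energies; right-hand side less left-hand side, taken between the separate, relaxed molecules of the two sides: that is either member's reaction energy; a difference of 1.0 kcal/mol or less is too close to call; above that, the lower reaction energy is the more negative or less positive one; reactants and products keep their gas-phase structures, and the solvent model is applied to these in a single-point calculation.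

The reaction energies in the gas phase are -23.9 kcal/mol (the phenoxy member) and -33.9 kcal/mol (the trifluoromethyl member); the difference comes to 10.0 kcal/mol, and the lower value belongs to the trifluoromethyl member.

The phenoxy member has a reaction energy of -22.4 kcal/mol in a conductor-like polarizable continuum model of acetonitrile, the trifluoromethyl member one of -30.7 kcal/mol; the difference comes to 8.3 kcal/mol, and the lower value belongs to the trifluoromethyl member.

The trifluoromethyl member's reaction energy less the phenoxy member's equals the energy of an exchange on paper, in which the trifluoromethyl member's reaction runs forwards and the phenoxy member's backwards.

Between the gas phase and the conductor-like model of acetonitrile the shifts in reaction energy are +1.5 kcal/mol for the phenoxy member, +3.2 kcal/mol for the trifluoromethyl member; the difference reads -10.0 kcal/mol in the gas phase and -8.3 kcal/mol in the conductor-like model of acetonitrile and so changes by 1.7 kcal/mol.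

For 824 pairs from 468 reactions of the class, the median shift of a reaction energy is 1.7 kcal/mol in size, the median change of a difference 0.5 kcal/mol; eight in ten differences change by 1.1 kcal/mol or less; a lower member is named in the gas phase in 551 pairs; in the conductor-like model of acetonitrile that member stays lower in 502, gives way in 1, and the call is too close in 48; this pair was itself counted.

On a further pair from this class, the difference in the gas phase serves as the estimate in the conductor-like model of acetonitrile, to within 1.1 kcal/mol eight times out of ten; the ranking is kept in 502 of 551 ranked pairs; one reaction energy alone shifts by 1.7 kcal/mol in the median, at least double the 0.5 kcal/mol of a difference; the accuracy of the continuum model is not what these counts test.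

Held against that rule, this pair's difference changes by 1.7 kcal/mol, outside the rule's 1.1 kcal/mol; the ranking is the same both times: the trifluoromethyl member lies lower in the gas phase and in the conductor-like model of acetonitrile.

How often such an estimate holds was counted on some computed cases of the class; for further cases it may hold less often.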